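Groups at the reacting atoms in `C[C:3]#[CH:5].C1CC1[S:9][OH:1]>>C/[CH:3]=[CH:5]/[S@:9](C1CC1)=[O:1]`: a methyl group on C3, a hydrogen on C5, a cyclopropyl group on S9, and O1 between S9 and H1. As drawn, from left to right, this step is a syn addition of a sulfenic acid to an alkyne over five centres, giving the vinyl sulfoxide. The alkyne is propyne, `[CH:5]#[C:3]C`, and the acid is `[OH:1][S:9]C1CC1`. H1 passes from O1 to C3: O1-H1 breaks and C3-H1 forms. C5-S9 forms at the terminal carbon. C3-C5 is triple in propyne and double in the product, `C/[CH:3]=[CH:5]/[S@@:9](=[O:1])C1CC1`, where C3 holds the methyl group and the former H1, and C5 holds S9 and its own hydrogen. The sulfur-oxygen bond, single in the acid, is drawn double in the product. S9 is drawn as a stereocentre, and the methyl group and S9 stand on opposite sides of C3-C5. The zero of every barrier is the separated molecules; every barrier here is an electronic energy at B3LYP-D3(BJ)/def2-SVP; every structure stays as optimised in the gas phase; a solvent model changes the energy alone. The barrier of this step is 11.8 kcal/mol in the gas phase, 15.3 kcal/mol in a conductor-like polarizable continuum model of acetonitrile; that makes a shift of +3.5 kcal/mol. Taking the 338 counted steps of the class together, the median shift of the barrier is +3.0 kcal/mol; eight of ten lie between +2.3 kcal/mol and +3.7 kcal/mol; this step belongs to those counted and lies within that span. Should a further step of the class come up, its barrier in the gas phase plus 3.0 kcal/mol stands for the one in the conductor-like model of acetonitrile, the margin being 0.7 kcal/mol, the farthest that the span runs from its median; no error of a continuum model is in that margin, only the spread of the shift. On the present step 11.8 kcal/mol plus 3.0 kcal/mol comes out at 14.8 kcal/mol; in the conductor-like model of acetonitrile the calculation finds 15.3 kcal/mol, and that leaves 0.5 kcal/mol, inside the margin; had nothing been added, 3.5 kcal/mol would lie between the two. B3LYP-D3(BJ)/def2-SVP puts this step's gas-phase barrier too low: on the same geometries ωB97M-V/def2-TZVP gives 19.0 kcal/mol.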